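Read the drawing first, `C[N+:2](C)(C)[N-:5][C:4](=O)[CH:9]1CC1>>C[N:2](C)C.O=[C:4]=[N:5][CH:9]1CC1`: N2 carries three methyl groups and the formal plus charge, and its neighbour N5 carries the formal minus charge. As drawn, from left to right, this step is a Curtius-type rearrangement of an N-acyl aminimide, the carbon group passing from the acyl carbon to nitrogen as the tertiary amine leaves. In the reactant N5 has two bonds, one to N2 and one to the acyl carbon C4. C4 bears the carbonyl oxygen and is bonded to C9. C9 is a carbon of a three-membered ring, and it holds one hydrogen besides its two ring neighbours. Now the bond changes, with one molecule going in and two coming out. C9-N5 forms, C9-C4 breaks and N5-N2 breaks. C4-N5 rises to a double bond. The neutral amine `C[N:2](C)C` is one product, with no charge left on N2. The other product is the isocyanate `O=[C:4]=[N:5][CH:9]1CC1`: N5 now bears the ring carbon C9, and C4 bears two double bonds, one to N5 and one to oxygen. One level throughout, B3LYP-D3(BJ)/def2-SVP, gas phase, geometries and harmonic frequencies included; in this class one molecule passes through the saddle point; each barrier is taken from the reactant at its lowest located minimum. No vibration is ever at rest; what all of them keep at absolute zero is the zero-point energy, and its change enters the barrier. The correction of -4.1 kcal/mol carries this step's electronic barrier, 37.0 kcal/mol, to the barrier with zero-point energy, 32.9 kcal/mol. Among 33 steps of this class the correction runs from -4.2 kcal/mol to -3.9 kcal/mol in four cases of five, with -4.0 kcal/mol as its median; the step told here lies inside that range. With 4.0 kcal/mol taken off, the electronic barrier met the barrier with zero-point energy within 0.2 kcal/mol in at least four of five counted steps; the same serves for a further step of the class. 37.0 kcal/mol less 4.0 kcal/mol leaves 33.0 kcal/mol; computed: 32.9 kcal/mol; the gap, 0.1 kcal/mol, lies inside the margin.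

How often such an estimate holds was counted on some computed cases of the class; for further cases it may hold less often.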